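Read as drawn, the reactant `[H]/N=[C:4](/[CH:2]=[N:5]\[H])[CH2:9]C` places two imine groups side by side. C4 carries an imine nitrogen, the methylene carbon C9 of an ethyl group, and C2. C2 bears one hydrogen and is doubly bonded to N5, which itself bears a hydrogen. In the product `[H]/N=[C:4]1/[NH:5][CH:2]1[CH2:9]C` a three-membered ring holds C4, N5 and C2, the exocyclic imine remains on C4, and the ethyl group stands on C2. Setting the two drawings side by side, C9-C2 forms, C4-N5 forms, C9-C4 breaks, and C2-N5 drops to a single bond.

The forecaster reasoned that the lone pair on N5 would attack C4, with the exocyclic nitrogen expected to absorb the incoming charge. It reasoned that only this donation would leave C2 short of electrons, so that the ethyl group should have a motive to shift only afterwards. From this the forecaster concluded that C4-N5 should be the more advanced of the two forming bonds at the saddle point, expected close to a stretched single bond, while C9-C2 should remain at a longer distance. The forecaster also argued that an alkyl shift onto a carbon that is no true cation, joined to closure of a small ring and to the sacrifice of conjugation, should be costly.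

The RGD1 data set reports no path followed from this saddle point at a DFT level; it assigned the saddle point to this reaction with a trained classifier. The saddle point and the energies are the set's: electronic energies at B3LYP-D3/TZVP in the gas phase, each side as the set optimised it. Ours, at B3LYP-D3(BJ)/def2-SVP on the set's geometries, are the bond orders (Wiberg, IAO basis) and the IAO charges.

The four reacting atoms form a ring at the transition state, and the optimised geometry has C9-C2 at 1.86 Å and C4-N5 at 2.45 Å and C9-C4 at 2.20 Å at the transition state. For the carbon-carbon contact, the forecast of 2.15 Å for C9-C2 was 0.29 Å too long. The forecast of 1.75 Å for C4-N5 was 0.70 Å too short. How far has each bond come? In terms of bond order, C9-C4 has made 74% of its change in bond order, while C9-C2 has made 52% of its change in bond order and C4-N5 has made 17% of its change in bond order. As to the two forming bonds, the blind forecast that C4-N5 would be further along than C9-C2 at the transition state does not hold: at the transition state, C9-C2 is further along than C4-N5. The bond between C2 and N5 retains a C2-N5 bond order of 1.43 at the transition state. Weighing the three shares, on average the three forming and breaking bonds stand at 47% of their change in bond order, and this is a central transition state.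

How high does this saddle point stand? The data set's energies yield a barrier above the reactant that comes to 82.0 kcal/mol. On this height, the blind forecast of 61.0 kcal/mol for the barrier was 21.0 kcal/mol too low. Comparing the two sides, the calculation finds a reaction energy that comes to 21.6 kcal/mol. The way back from the three-membered ring meets a reverse barrier of 60.4 kcal/mol above the product.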